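`CC(=O)[CH:4]=[N+:8]=[N-:3].COC[CH:1]=[C:5](C)C`

I start with the bonds. I have to make C4-C5 and N3-C1, and the reaction as drawn is `CC(=O)[CH:4]=[N+:8]=[N-:3].COC[CH:1]=[C:5](C)C>>COC[C@@H:1]1[N:3]=[N:8][C@H:4](C(C)=O)[C:5]1(C)C`. I see no bond that has to break outright. C4-N8 drops to a single bond. C5-C1 drops to a single bond. The step drawn here, read from left to right, is a 1,3-dipolar cycloaddition of a diazo compound to an alkene.

Now I read the partners atom by atom. In `CC(=O)[CH:4]=[N+:8]=[N-:3]`, C4 carries the acetyl group and one hydrogen, and it is joined to N8. N8 bears the formal positive charge. N3 is the terminal nitrogen, joined only to N8, and it bears the formal negative charge. In `COC[CH:1]=[C:5](C)C`, C1 and C5 are the two alkene carbons. C1 carries one hydrogen and the methoxymethyl group. C5 carries two methyl groups. So C4 has to find C5, and N3 has to find C1. The product `COC[C@@H:1]1[N:3]=[N:8][C@H:4](C(C)=O)[C:5]1(C)C` is a five-membered ring. I walk round it: C1, N3, N8, C4, C5, and back to C1. The acetyl group now stands on C4, the methoxymethyl group on C1, and both methyl groups on C5. At the transition state, I note, the reacting atoms form a ring of five atoms, and the carbonyl group on C4 is s-trans.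

Now I go along the path. Two terms come first. Unless something else is named, an energy here is an electronic energy at B3LYP-D3(BJ)/def2-SVP in the gas phase and a barrier is counted from the complex of the two partners. Also, by bond order is meant the Wiberg bond order in the IAO basis, by charge the IAO charge.

Where does the transition state lie? The transition state comes at 41% of the stretch of the path in which the bonds change. I look at C4-C5 and N3-C1 there. At 41% of the stretch of the path in which the bonds change, the electronic energy at B3LYP-D3(BJ)/def2-SVP in the gas phase is 24.7 kcal/mol above the complex of the two partners, with C4-C5 at 2.27 Å (bond order 0.34), N3-C1 at 2.16 Å (0.36). In the calculation the step has a barrier that comes to 24.7 kcal/mol in electronic energy above the complex of the two partners at B3LYP-D3(BJ)/def2-SVP in the gas phase, and beside it stands a barrier that comes to 27.6 kcal/mol in electronic energy above the complex of the two partners at ωB97M-V/def2-TZVP//B3LYP-D3(BJ)/def2-SVP in the gas phase.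

How far have the bond changes come at that point? Judged by how far the bond changes have come at the transition state, 36% on average (under 40% early, over 60% late), the transition state is early; the per cent of the stretch says where it lies on the way, which is another measure. Which of the two new bonds has come further at the transition state? At the transition state, N3-C1 and C4-C5 are about equally far along. Do C4-C5 and N3-C1 change together along the path, or one after the other? Along the path N3-C1 and C4-C5 change together. The path runs in one stage.

Then I look at C4-C5 and N3-C1 on the product side of the barrier. At 96% of the stretch of the path in which the bonds change, the electronic energy at B3LYP-D3(BJ)/def2-SVP in the gas phase is 7.1 kcal/mol below the complex of the two partners, with C4-C5 at 1.68 Å (bond order 0.89), N3-C1 at 1.64 Å (0.89). From the point at 96% of that stretch the energy has 8.4 kcal/mol yet to fall to the minimum at the product end of the path. The calculation gives a reaction energy of -15.5 kcal/mol in electronic energy between the minima at the two ends of the path at B3LYP-D3(BJ)/def2-SVP in the gas phase. This step's reaction energy is better taken from ωB97M-V/def2-TZVP, which on the same geometries gives -24.2 kcal/mol.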